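`N#C[c:4]1[cH:1][cH:3]o[cH:5]1.N#C[C:2]#[CH:9]`

The ring of atoms in which the bonds change has six members, C3, C1, C4, C5, C2 and C9, and they stand labelled in this reaction: `N#C[c:4]1[cH:1][cH:3]o[cH:5]1.N#C[C:2]#[CH:9]>>N#C[C:4]1=[CH:1][C@@H:3]2O[C@H:5]1[C:2](C#N)=[CH:9]2`.

The step drawn here, read from left to right, is a Diels-Alder reaction with an alkyne as the dienophile.

What enters on the left? The molecule `N#C[c:4]1[cH:1][cH:3]o[cH:5]1` is a furan with a cyano group on C4. Its five-membered ring holds four carbons and one oxygen. The diene runs C3, C1, C4, C5. The partner `[CH:9]#[C:2]C#N` is the alkyne, with C2 and C9 joined by the triple bond, a cyano group on C2 and a hydrogen on C9.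

What stands on the right? There is one molecule, `N#C[C:4]1=[CH:1][C@H:3]2[CH:9]=[C:2](C#N)[C@@H:5]1O2`, and it is bicyclic. A six-membered carbon ring carries the double bonds C1-C4 and C9-C2, and the oxygen bridges C3 and C5.

Which bonds are new, and which are gone? Two bonds form, C3-C9 and C5-C2. No pair of bonded atoms comes apart. C1-C4 rises to a double bond, while C3-C1 and C4-C5 each drop to a single bond. The triple bond C9-C2 becomes a double bond.

What sits at the reacting atoms? C3 and C5 each bear a hydrogen, and the product draws both as stereocentres. The new bond C3-C9 joins two hydrogen-bearing carbons. The new bond C5-C2 joins a hydrogen-bearing carbon to a cyano-bearing one, and C5 is also bonded to C4, the other cyano-bearing carbon.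

Everything here is at B3LYP-D3(BJ)/def2-SVP in the gas phase, the geometries and harmonic frequencies too; throughout this class two molecules become one; both reaction energies are taken between the separate, relaxed molecules of the two sides, the reactant side's energy being taken off the product side's; each species counts as an ideal gas at 1 atm, 298.15 K.

The correction of this step is +15.0 kcal/mol: its reaction energy is -13.7 kcal/mol in electronic energy and 1.3 kcal/mol in free energy.

+12.9 kcal/mol is the entropy term by itself: two freely moving molecules have become one, which trades translation and rotation for vibration; zero-point energy and thermal enthalpy make up the other +2.1 kcal/mol of the correction.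

Over 22,021 computed steps of every class in which two molecules become one (up to 28 non-hydrogen atoms), the corrections have their median at +18.1 kcal/mol; +16.1 kcal/mol to +19.7 kcal/mol holds four in five; so a step of no known class is estimated by its electronic reaction energy plus 18.1 kcal/mol, with 2.0 kcal/mol as the margin. The margin is too narrow for some kinds of joining, though, whose correction is only about 15 kcal/mol.

The 121 steps counted for this class have their median correction at +16.6 kcal/mol, and four in five of the corrections lie between +15.6 kcal/mol and +19.0 kcal/mol; the step told here stands under that range.

The reaction energy in free energy of a further step of this class is estimated by its electronic reaction energy plus 16.6 kcal/mol, the margin being 2.4 kcal/mol, that range's farthest reach from its median; the two margins come from how far the corrections scatter; the error of the level itself is in neither.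

For this step the count of molecules alone leads to 4.4 kcal/mol, the calculation to 1.3 kcal/mol: a gap of 3.1 kcal/mol, outside the count's margin of 2.0 kcal/mol.

The class's rule, worked likewise: -13.7 kcal/mol plus 16.6 kcal/mol gives 2.9 kcal/mol, 1.6 kcal/mol from the computed 1.3 kcal/mol, inside the class's margin of 2.4 kcal/mol; on this step the class's rule is the closer of the two; a step beyond the end of the class's range that lies nearer the median can still lie inside the class's margin, which is that range's longer side.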